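In `C[CH2:2][C:9](=[C:6]=N)[NH2:8]>>[H]/N=[C:6](/[C-:9]=[NH2+:8])[CH2:2]C`, the reactant has C9 as its substituted centre: an ethyl group is attached there through its methylene carbon C2, an amino group through N8, and C9 is doubly bonded to C6, which in turn is doubly bonded to a nitrogen bearing one hydrogen. In this step a carbon-carbon bond forms, a carbon-carbon bond breaks, a carbon-nitrogen single bond becomes a double bond and a carbon-carbon double bond becomes a single bond; the steps of its class, steps that start from one molecule, taken from a public data set and computed anew, all share this pattern of bonds between the same elements. For the class it counts which bonds change and which of them share an atom, nothing else in the molecule; no member has more than 10 non-hydrogen atoms. The reactant is a neutral open-chain molecule, and every formal charge in its drawing is zero. C6 has just two neighbours, C9 and the terminal nitrogen. The ethyl group passes from C9 to C6 in the same step: C2-C9 breaks and C2-C6 forms. C9-C6 drops to a single bond, and C9-N8 rises to a double bond. At the saddle point C2, C6 and C9 form a three-membered ring, and N8 lies outside it. What is new in the product is the ethyl group on C6 and a pair of formal charges: C9, bonded to C6 and N8 alone, carries a formal negative charge, and N8, with its two hydrogens, carries a formal positive charge. B3LYP-D3(BJ)/def2-SVP, gas phase, for energies, geometries and harmonic frequencies alike; in this class one molecule passes through the saddle point, and both barriers count from the minimum at the reactant end of the path. Zero-point energy is what a molecule's vibrations keep at absolute zero; a barrier takes in its change from starting point to saddle point. In electronic energy the barrier is 51.9 kcal/mol, with zero-point energy 49.7 kcal/mol: this step's correction comes to -2.2 kcal/mol. -2.0 kcal/mol is the median correction over 110 of the class's steps, and -2.6 kcal/mol to -1.6 kcal/mol holds four in five of them; the step told here lies inside that range. Taking 2.0 kcal/mol off the electronic barrier of each of these steps gave the one with zero-point energy to within 0.6 kcal/mol in at least four cases in five: the margin to keep. On this step the rule predicts 49.9 kcal/mol, the calculation finds 49.7 kcal/mol, 0.2 kcal/mol away, inside the margin.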